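In `C[C:5](=[C:3]=[O:1])/[C:6](O)=[CH:4]\C>>C[C:5]12[C:3](=[O:1])[C:6]1(O)[CH:4]2C` the bonds to be made are C6-C3 and C5-C4. The steps classed with this one are steps that start from one molecule, taken from a public data set and computed anew; they share one pattern of bonds with it: two carbon-carbon bonds form and two carbon-carbon double bonds become single bonds. Of a structure only the changing bonds, and which of them have an atom in common, decide on membership; 9 non-hydrogen atoms is the largest member's size. The reactant is an open-chain ketene that carries an enol. C3 is the central ketene carbon, doubly bonded to O1 on one side and to C5 on the other. C5 bears a methyl group and is linked by a single bond to C6. C6 is the enol carbon: it bears the hydroxyl group and holds the double bond to C4. C4, the other end of that enol, bears one hydrogen and a methyl group. In the step C6-C4 drops to a single bond, and C5-C3 drops to a single bond. The product is a bicyclic ketone built from two three-membered rings that share the C6-C5 bond: C3, C5 and C6 make up a cyclopropanone ring, and C4, C5 and C6 make up a cyclopropane ring. C3 is now a ketone carbon bearing O1, C5 has its methyl group as the one substituent outside the rings, C6 has its hydroxyl group, and C4 has its hydrogen and methyl group. The geometries come from B3LYP-D3(BJ)/def2-SVP; the barriers, electronic energies in the gas phase, count from the minimum at the reactant end of the path. Between M06-2X/def2-TZVP and ωB97M-V/def2-TZVP this step's barrier moves by +1.2 kcal/mol: from 55.8 kcal/mol to 57.0 kcal/mol. The 53 steps of its class computed alike show -0.8 kcal/mol in the median for that change, eight of ten between -2.1 kcal/mol and +1.3 kcal/mol: this step lies inside that span. Here the allowance outweighs the class's median move, -0.8 kcal/mol; what carries over to a next step computed alike is the barrier at M06-2X/def2-TZVP plus the class's median, with an allowance of 2.1 kcal/mol, as an estimate of the barrier at ωB97M-V/def2-TZVP: the sum lay that near in eight of ten or more of the steps counted. Taken as it is, this step's barrier at M06-2X/def2-TZVP misses the one at ωB97M-V/def2-TZVP by 1.2 kcal/mol; once the median is added the distance is 2.0 kcal/mol (the sum: 55.0 kcal/mol): within the allowance; for this one step adding the median widens the miss. The 53 steps counted include this step.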